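What has to change in `COc1ccc(/[CH:8]=[CH:4]/[CH2:2][N:3]=[N+:1]=[N-:6])cc1>>COc1ccc([C@H:8]([CH:4]=[CH2:2])[N:6]=[N+:1]=[N-:3])cc1`, and how high is the barrier of that change?

Start with the bonds that have to be made and broken: N6-C8 is a new bond, and N3-C2 is lost. The step drawn here, read from left to right, is a [3,3]-sigmatropic shift of an allylic azide (Winstein rearrangement).

Take the reactant atom by atom. A benzene ring carries a methoxy group and, para to it, a three-carbon chain that ends in an azide group. The ring is joined to C8, which bears one hydrogen and is linked by a trans double bond to C4. C4 bears one hydrogen as well and is linked by a single bond to the methylene carbon C2. C2 carries the azide group through N3. In that group N3 is the inner nitrogen, N1 the central one with the formal positive charge, and N6 the terminal one with the formal negative charge. So the six reacting atoms make up one chain, C8, C4, C2, N3, N1, N6, and its two ends are the atoms that become bonded.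

Two carbon-carbon bonds change as well: C2-C4 rises to a double bond and C4-C8 drops to a single bond. N3-N1 and N1-N6 are drawn as double bonds on both sides of the arrow.

In the product the azide group stands on C8 through N6, now the inner nitrogen. N3 is now the terminal nitrogen and carries the formal negative charge, and N1 keeps its central place and its formal positive charge. C8 bears the aryl ring, one hydrogen, N6 and C4, four different groups, and it is drawn with one configuration. C4 and C2 make up a vinyl group with C2 as its methylene end. The methoxy group and the ring carbons appear unchanged on both sides.

Electronic energies in the gas phase, barriers from the reactant at its lowest located minimum; both levels on geometries from B3LYP-D3(BJ)/def2-SVP. From B3LYP/def2-SVP to B3LYP-D3(BJ)/def2-SVP this step's barrier goes from 27.3 kcal/mol to 24.6 kcal/mol: by -2.7 kcal/mol. For that change the class's median is -2.7 kcal/mol over 54 steps computed alike; eight of ten lie between -3.1 kcal/mol and -2.2 kcal/mol; this step lies inside that span. The barrier at B3LYP/def2-SVP with the class's median added came within 0.5 kcal/mol of the barrier at B3LYP-D3(BJ)/def2-SVP in eight of ten or more of these steps: allow for as much on a next step of the class. On this step itself 27.3 kcal/mol with the median added gives 24.6 kcal/mol, 0.0 kcal/mol from the 24.6 kcal/mol at B3LYP-D3(BJ)/def2-SVP: within that allowance; taken as it is, the barrier at B3LYP/def2-SVP misses that at B3LYP-D3(BJ)/def2-SVP by 2.7 kcal/mol; this step is one of the 54 steps counted.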